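Read from the drawn structures, the diene `[CH2:3]=[CH:4]/[CH:2]=[CH:1]/N(C)C` carries a dimethylamino group on C1, while its other terminus C3 is an unsubstituted methylene end. The alkene `N#C/[CH:5]=[CH:9]/C#N` bears one cyano group on C5 and one on C9, on opposite sides of the double bond. In the product `CN(C)[C@@H:1]1[CH:2]=[CH:4][CH2:3][C@@H:5](C#N)[C@@H:9]1C#N` a six-membered ring has closed. C3-C5 forms and C1-C9 forms. C3-C4, C2-C1 and C5-C9 each drop to a single bond, and C4-C2 rises to a double bond.

The forecaster reasoned that the amino group raises the occupied frontier orbital of the diene and that the cyano groups bring down the empty one of the alkene. It reasoned that the resulting narrow orbital gap should keep the barrier low for a cycloaddition of this type. Part of the remaining cost was expected to come from the nitrogen lone pair giving up its conjugation with the diene and from twisting the alkene. For the reaction energy, the forecaster argued that trading two pi bonds for two sigma bonds should release a great deal of energy. It thought that the lost conjugation and the two cyano groups on neighbouring saturated carbons would temper this somewhat.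

A convention is needed before any energy is quoted: what follows is electronic energy at ωB97M-V/def2-TZVP on geometries from B3LYP-D3(BJ)/def2-SVP in the gas phase wherever nothing else is named, with each barrier counted from the separated molecules. For this saddle point, whose reacting atoms form a ring of six atoms, the calculation finds a barrier of 9.9 kcal/mol in electronic energy above the separated molecules at ωB97M-V/def2-TZVP//B3LYP-D3(BJ)/def2-SVP in the gas phase. On the height of the saddle point, the blind forecast of 11.0 kcal/mol for the barrier in electronic energy above the separated molecules at ωB97M-V/def2-TZVP//B3LYP-D3(BJ)/def2-SVP in the gas phase came out 1.1 kcal/mol too high, which counts as a hit. The product side is reached with a reaction energy of -40.5 kcal/mol in electronic energy between the separate, relaxed molecules of the two sides at ωB97M-V/def2-TZVP//B3LYP-D3(BJ)/def2-SVP in the gas phase. The blind forecast of -38.0 kcal/mol for the reaction energy in electronic energy between the separate, relaxed molecules of the two sides at ωB97M-V/def2-TZVP//B3LYP-D3(BJ)/def2-SVP in the gas phase came out 2.5 kcal/mol too high.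

One and the same set of geometries can be evaluated with other functionals: the barrier in electronic energy above the separated molecules in the gas phase, always with the saddle point and the minima on both sides as optimised at B3LYP-D3(BJ)/def2-SVP, comes to 3.5 kcal/mol at B3LYP-D3(BJ)/def2-SVP, 8.5 kcal/mol at M06-2X/def2-TZVP, 1.2 kcal/mol at PBE0-D3(BJ)/def2-SVP, 6.4 kcal/mol at ωB97X-D/def2-SVP and 9.9 kcal/mol at ωB97M-V/def2-TZVP. Set against the level of the geometry itself, in electronic energy in the gas phase, the change from B3LYP-D3(BJ)/def2-SVP to M06-2X/def2-TZVP//B3LYP-D3(BJ)/def2-SVP raises the barrier, counted from the separated molecules, by 5.1 kcal/mol. Likewise, in electronic energy in the gas phase, the change from B3LYP-D3(BJ)/def2-SVP to ωB97X-D/def2-SVP//B3LYP-D3(BJ)/def2-SVP raises the barrier, counted from the separated molecules, by 2.9 kcal/mol. In the third case, in electronic energy in the gas phase, the change from B3LYP-D3(BJ)/def2-SVP to PBE0-D3(BJ)/def2-SVP//B3LYP-D3(BJ)/def2-SVP lowers the barrier, counted from the separated molecules, by 2.2 kcal/mol.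

The medium is the remaining variable covered. For the polar continuum, going from the gas phase to a conductor-like polarizable continuum model of acetonitrile at B3LYP-D3(BJ)/def2-SVP, in electronic energy, lowers the barrier, counted from the separated molecules, by 1.6 kcal/mol, and going from the gas phase to the SMD (solvation model based on density) continuum model of acetonitrile at B3LYP-D3(BJ)/def2-SVP, in electronic energy, lowers the barrier, counted from the separated molecules, by 1.5 kcal/mol. For the aromatic solvent model, going from the gas phase to a conductor-like polarizable continuum model of toluene at B3LYP-D3(BJ)/def2-SVP, in electronic energy, moves the barrier, counted from the separated molecules, by 0.8 kcal/mol, which counts as about the same, and going from the gas phase to the SMD (solvation model based on density) continuum model of toluene at B3LYP-D3(BJ)/def2-SVP, in electronic energy, moves the barrier, counted from the separated molecules, by 0.4 kcal/mol, which counts as about the same.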